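`CC/[N:9]=[C:4](\C)[N:5](c1ccoc1)[C:1](C)=O`

Notes for later, starting with the drawing and leaving the energies until the end. N5 has three neighbours: a carbon of the furan ring, the acetyl carbon C1 and the amidine carbon C4. C1 carries a methyl group and the carbonyl oxygen. C4 carries a methyl group and is drawn with a double bond to N9. N9 has two neighbours, C4 and the ethyl group.

The whole step as drawn: `CC/[N:9]=[C:4](\C)[N:5](c1ccoc1)[C:1](C)=O>>CC[N:9](/[C:4](C)=[N:5]/c1ccoc1)[C:1](C)=O`

The step drawn here, read from left to right, is a 1,3-shift of an acyl group between the two nitrogens of an amidine.

Now the two sides against each other. C1-N9 forms and C1-N5 breaks. N5-C4 rises to a double bond, and C4-N9 drops to a single bond. The acetyl group has changed nitrogen: on the right, N9 bears the ethyl group, the acetyl group and C4, while N5 keeps the furan ring and C4. Nothing in the furan ring or the ethyl group changes in the drawing.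

The saddle point and the minima on both sides were optimised at B3LYP-D3(BJ)/def2-SVP in gas phase. Every other level here is a single point on those structures. So, what is open? How high is the barrier for taking the acetyl group from N5 to N9? How far does that number differ from level to level on the same structures? And what does each level give for the reaction energy?

Energies are given in electronic energy at B3LYP-D3(BJ)/def2-SVP in the gas phase, unless something else is named, and a barrier is counted from the reactant at its lowest located minimum.

In these notes the shifts come ahead of the barriers themselves, one level at a time. Taking the levels in turn, set against B3LYP-D3(BJ)/def2-SVP, B3LYP/6-31G(d)//B3LYP-D3(BJ)/def2-SVP moves the barrier, counted from the reactant at its lowest located minimum, by 0.2 kcal/mol, which counts as about the same, both in electronic energy in the gas phase. Next, set against B3LYP-D3(BJ)/def2-SVP, M06-2X/6-311+G(d,p)//B3LYP-D3(BJ)/def2-SVP raises the barrier, counted from the reactant at its lowest located minimum, by 4.1 kcal/mol, both in electronic energy in the gas phase. And for the third level, set against B3LYP-D3(BJ)/def2-SVP, ωB97X-D/6-311+G(d,p)//B3LYP-D3(BJ)/def2-SVP moves the barrier, counted from the reactant at its lowest located minimum, by 1.0 kcal/mol, which counts as about the same, both in electronic energy in the gas phase.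

Now the barriers themselves, in the same order of levels. Keeping the structures of the saddle point and of the minima on both sides as B3LYP-D3(BJ)/def2-SVP gave them, the barrier in electronic energy above the reactant at its lowest located minimum in the gas phase is 25.1 kcal/mol at B3LYP-D3(BJ)/def2-SVP, 25.3 kcal/mol at B3LYP/6-31G(d), 29.2 kcal/mol at M06-2X/6-311+G(d,p) and 26.1 kcal/mol at ωB97X-D/6-311+G(d,p).

That leaves the two ends of the path, the product side against the reactant side. The geometry's own level has a reaction energy of -5.7 kcal/mol in electronic energy between the separate, relaxed molecules of the two sides at B3LYP-D3(BJ)/def2-SVP in the gas phase. Then, on the same structures, comes a reaction energy of -5.9 kcal/mol in electronic energy between the separate, relaxed molecules of the two sides at B3LYP/6-31G(d)//B3LYP-D3(BJ)/def2-SVP in the gas phase. Next in the order stands a reaction energy of -4.6 kcal/mol in electronic energy between the separate, relaxed molecules of the two sides at M06-2X/6-311+G(d,p)//B3LYP-D3(BJ)/def2-SVP in the gas phase. The entry that closes these notes is a reaction energy of -4.7 kcal/mol in electronic energy between the separate, relaxed molecules of the two sides at ωB97X-D/6-311+G(d,p)//B3LYP-D3(BJ)/def2-SVP in the gas phase.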